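Let us stay with the structures for a moment. The forecaster pictured a single closing of a ring by a three-atom unit across one double bond of a cumulated pair. On the board we have `COC(=O)[C:5]#[N+:3][N-:9]C.C=[C:6]=[CH2:2]>>C=[C:6]1[C:5](C(=O)OC)=[N:3][N:9](C)[CH2:2]1`. To fix names, partner A is `C[N-:9][N+:3]#[C:5]C(=O)OC`, which bears N3, C5 and N9, and partner B is `C=[C:6]=[CH2:2]`, which bears C2 and C6. Reading the drawing: C5 bears the ester group, N9 bears a methyl group and the formal negative charge, and N3 between them bears the formal positive charge. In the other molecule C6 is the central carbon and C2 is a methylene end. C5-C6 forms and N9-C2 forms. The product `C=[C:6]1[CH2:2][N:9](C)[N:3]=[C:5]1C(=O)OC` is a ring of five atoms as drawn, with a methylene group left outside the ring on C6.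

Now the reasoning toward the barrier. The forecaster reasoned that the ester group should pull down the empty orbital of its molecule and make C5 the electrophilic end. It reasoned that N9 would be the nucleophilic end. The forecaster thought that both molecules are small and that a species of this charge pattern should be reactive. The climb was expected to be an easy one, with the ester group and the polarizable cumulated double bond each expected to help.

Then the geometry. The forecaster argued that the carbon end of the three-atom unit should have the larger orbital coefficient, and that the central carbon of the other molecule should be the place of greatest orbital interaction. The forecaster concluded that the carbon-carbon contact would be the tighter of the two at the saddle point, and that the nitrogen-carbon contact would be the longer one.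

And the place of the saddle point along the path. The forecaster judged that the ring closure should release a lot of energy over an easy climb, so the saddle point was expected to lie near the starting side.

We turn to the calculation, and we begin with geometry. In the optimised saddle point the reacting atoms form a ring of five atoms, and we find a C5-C6 distance of 2.33 Å at the transition state. On this carbon-carbon contact, the forecast of 2.15 Å for C5-C6 came out 0.18 Å too short. The other contact in the same structure shows an N9-C2 distance of 2.46 Å. The forecast of 2.45 Å for N9-C2 came out 0.01 Å too short, which counts as a hit. For scale, at the far end of the path we have a C5-C6 distance of 1.47 Å at the product end of the path and an N9-C2 distance of 1.47 Å.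

Distances are one measure; how much bonding sits in them is another. A word on definitions: the bond orders are of Wiberg's kind, in the IAO basis and the charges are IAO charges, at B3LYP-D3(BJ)/def2-SVP. With that settled, the bond order of C5-C6 at the transition state, 0.23, and that of N9-C2, 0.20, are about the same. Within the ring, the bonds that were already there show a C5-N3 bond order of 2.00 at the transition state, a C6-C2 bond order of 1.72 and an N9-N3 bond order of 1.52. Counted against where the new bonds are going, the two forming bonds have made 21% of their change in bond order on average. As to where the saddle point lies, the blind forecast that the transition state would be early holds: this is an early transition state.

What remains on our board is the energy. The convention comes next: barriers are counted from the complex of the two partners; unless something else is named they are given in electronic energy, in the gas phase, at ωB97M-V/def2-TZVP//B3LYP-D3(BJ)/def2-SVP. Across the whole step the calculation gives a reaction energy of -80.1 kcal/mol in electronic energy between the minima at the two ends of the path at ωB97M-V/def2-TZVP//B3LYP-D3(BJ)/def2-SVP in the gas phase. For the climb itself we write down a barrier in electronic energy above the complex of the two partners at ωB97M-V/def2-TZVP//B3LYP-D3(BJ)/def2-SVP in the gas phase that comes to 13.8 kcal/mol. Set against that number, the blind forecast of 12.0 kcal/mol for the barrier in electronic energy above the complex of the two partners at ωB97M-V/def2-TZVP//B3LYP-D3(BJ)/def2-SVP in the gas phase came out 1.8 kcal/mol too low, which counts as a hit.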